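Which bonds have to be made and broken in `COC(=O)[C@@:8]12[C@](C)(S(C)(=O)=O)C[C@@H:2]([CH:1]=[N:5]1)[N:4]=[N:3]2>>COC(=O)[C:8]1=[N:5][CH:1]=[CH:2]C[C@@]1(C)S(C)(=O)=O.[N:4]#[N:3]`? Two bonds break, C8-N3 and N4-C2, and you will find no new link between atoms that start apart. Everything else is a change of bond order along links that already exist.

So look at the left side as drawn. C8 and C2 are the two bridgeheads of a bicyclic cage, and three bridges of two atoms each run between them. What are the bridges? One is N3 and N4, joined by a double bond. One is N5 and C1, with C1-N5 drawn as a double bond. The third is a methylene group and a quaternary carbon that carries a methyl group and a methylsulfonyl group. That quaternary carbon is bonded to C8, and C8 also bears the ester group. Any two of the bridges, with the bridgeheads, make a six-membered ring.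

Now break C8-N3 and N4-C2. What leaves? The whole nitrogen bridge leaves as dinitrogen, so N3-N4 rises to a triple bond. What becomes of the two bridgeheads? C8-N5 rises to a double bond. C2-C1 rises to a double bond. Between them, C1-N5 drops to a single bond.

What remains on the right? You have one six-membered ring of C8, N5, C1, C2, the methylene carbon and the quaternary carbon, with the ester group still on C8. Six bonds change in the same step, and one molecule becomes two. How high is the pass between them?

No structure was relaxed in a solvent: each number there rests on single points at the gas-phase geometries and is set against the gas phase; energies are electronic, at B3LYP-D3(BJ)/def2-SVP, the barrier counted from the minimum at the reactant end of the path; 0.5 kcal/mol or less counts as about the same. The calculation finds for this step a barrier of 5.1 kcal/mol in the gas phase. With the conductor-like model, acetonitrile raises the barrier by 1.9 kcal/mol; toluene raises it by 1.0 kcal/mol. With SMD, acetonitrile raises the barrier by 2.3 kcal/mol; toluene raises it by 1.0 kcal/mol. For each solvent the two continuum models, the conductor-like one and SMD, give barriers within 0.5 kcal/mol of each other. By charge is meant the IAO charge. The labelled atoms are the bridgeheads C8 and C2, the bridge atoms N3 and N4, and the bridge atoms N5 and C1; at them C8-N3 and N4-C2 break, C8-N5 and C2-C1 rise to double bonds, N3-N4 rises to a triple bond, and C1-N5 drops to a single bond. Signs aside, the labelled atoms bear about as much charge at the transition state as at the reactant end of the path. Take 100 steps computed alike whose labelled atoms bear about as much charge, signs aside, at the transition state: acetonitrile in the conductor-like model lowers the barrier in 46 of them, leaves it about the same in 36 and raises it in 18; this step is among the 18 with the higher barrier; in SMD acetonitrile raises this step's barrier.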